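Start with what sits around the reacting atoms in `[H]/N=C(/C)[NH:8][O:5][CH:1]=C`. N8 carries a hydrogen, the amidine carbon with its methyl group and imine nitrogen, and the oxygen O5. O5 in turn is bonded to C1, the inner carbon of a vinyl group. In the product `[H]/N=C(/C)[N@@H+:8]([O-:5])[CH:1]=C` the vinyl group has moved across: N8 now has four substituents and a formal positive charge, and O5 is bonded to N8 alone and has a formal negative charge. The nitrogen-oxygen link is drawn on both sides of the arrow. Two bonds change. N8-C1 forms and C1-O5 breaks, and the three atoms N8, O5 and C1 make up a ring of three atoms at the transition state.

What would one expect from these drawings alone? The forecaster reasoned that the vinyl carbon could bridge both heteroatoms through its pi system, and it thought that this would ease the shift. The forecaster judged that breaking the bond to oxygen would still be costly while the nitrogen must take on a positive charge. It reasoned that N8 would give up its conjugation with the amidine carbon as well, so the barrier should be a demanding one. The forecaster expected the charge-separated product to lie above the reactant in energy, so the transition state should look like the product. It thought that the carbon would have to swing away from oxygen before the nitrogen could reach it, so C1-O5 should loosen before N8-C1 tightens. The forecaster pictured a single continuous event through one saddle point.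

Now follow the path itself. Two conventions are needed for that: energies are given in electronic energy at B3LYP-D3(BJ)/def2-SVP in the gas phase, unless something else is named, and a barrier is counted from the minimum at the reactant end of the path, and the bond orders are of Wiberg's kind, in the IAO basis.

The place to look at the start is the distance from C1 to the nitrogen next door, set against its bond to oxygen. The calculation gives the following for the molecule there: at 2% of the stretch of the path in which the bonds change the electronic energy at B3LYP-D3(BJ)/def2-SVP in the gas phase is 16.1 kcal/mol above the minimum at the reactant end of the path, with N8-C1 at 2.04 Å (bond order 0.05), C1-O5 at 1.40 Å (0.96).

Where does the top lie? According to the calculation, the transition state comes at 66% of the stretch of the path in which the bonds change. On its position: the blind forecast that the transition state would be late holds: judged by how far the bond changes have come, the transition state is late. At that point N8-C1 is further along than C1-O5 at the transition state. On the sequence: the blind forecast that C1-O5 would change before N8-C1 along the path has the numbers leaning against it: they put N8-C1 ahead at the transition state, though not by enough on every measure for a firm call.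

How high is the top? For the path as followed, the calculation gives a barrier in electronic energy above the minimum at the reactant end of the path at B3LYP-D3(BJ)/def2-SVP in the gas phase that comes to 58.1 kcal/mol. Single-point energies on the same geometries give a barrier in electronic energy above the minimum at the reactant end of the path at ωB97M-V/def2-TZVP//B3LYP-D3(BJ)/def2-SVP in the gas phase that comes to 56.1 kcal/mol. On the height: the blind forecast of 42.0 kcal/mol for the barrier in electronic energy above the minimum at the reactant end of the path at B3LYP-D3(BJ)/def2-SVP in the gas phase came out 16.1 kcal/mol too low.

Beyond the saddle point, look again at the same two contacts of C1, now near the product end. The calculation finds that at 98% of the stretch of the path in which the bonds change the electronic energy at B3LYP-D3(BJ)/def2-SVP in the gas phase is 45.4 kcal/mol above the minimum at the reactant end of the path, with N8-C1 at 1.46 Å (bond order 0.92), C1-O5 at 1.93 Å (0.18).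

What remains is the form of the path as a whole: the blind forecast that the path would run in one stage holds: the path has a single stage.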